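The first reaction is drawn as `[CH4:12].C=NC(=O)[N:7]=[C:1]=O>>C=NC(=O)[NH:7][C:1](=O)[CH3:12]`, and the second reaction as `C[CH:4]=[CH2:3].[H]/N=[C:11](/C)[NH2:8]>>[H]/N=[C:11](/C)[CH:4](C)[CH2:3][NH2:8]`. When methane adds across the isocyanate group in the first reaction and propene takes up the carbon-nitrogen bond of acetamidine in the second, which of the two has the higher barrier, and is it the same one in electronic energy and in free energy?

The first reaction starts from methane, a carbon atom carrying four hydrogens. In the drawing that carbon bears the label C12, and one of its hydrogens is here called H12. Beside methane stands an open chain of heavy atoms. A methylene end is double-bonded to a nitrogen, and that nitrogen is bound to a carbonyl carbon. The carbonyl carbon is bound to N7, N7 is double-bonded to C1, and C1 is double-bonded to an oxygen. The stretch from N7 through C1 to that oxygen is the isocyanate group, and C1, its middle atom, carries two double bonds and no hydrogen. The methylene end and the carbonyl group in the chain keep all their bonds in the drawing.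

Methane supplies the single bond that goes: C12-H12 breaks. Its two ends find new places on the isocyanate group. C12 goes to C1, where C12-C1 forms. H12 goes to N7, where N7-H12 forms. N7-C1 drops to a single bond, while the link from C1 to its oxygen remains double. The three remaining hydrogens on C12 make it a methyl group. C1 is now a carbonyl carbon bearing that methyl group and N7, and the two together make an acetyl group on N7. N7 stands between two carbonyl groups and carries a hydrogen. The isocyanate group is gone. At the transition state the reacting atoms C12, H12, N7 and C1 form a ring of four atoms.

The second reaction starts from propene and acetamidine. Propene is a chain of three carbons with a double bond between C3, its methylene end, and C4, which also bears a methyl group and one hydrogen. In acetamidine the carbon C11 bears a methyl group, an imine nitrogen carrying one hydrogen, and the amino group with its nitrogen N8.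

Here the single bond that goes lies between heavy atoms: C11-N8 breaks. Its ends go to the two carbons of the double bond of propene. C11 goes to C4, where C11-C4 forms. N8 goes to C3, where N8-C3 forms. C4-C3 drops to a single bond. Every hydrogen remains on the atom that bore it in the drawing: N8 keeps two, C3 keeps two and C4 keeps one. C11 keeps its methyl group and its imine nitrogen. C4 now bears four different groups: its hydrogen, its methyl group, C3 and C11. The imine carbon and a terminal amino group are now joined through the two carbons C4 and C3. At the transition state the reacting atoms C11, N8, C3 and C4 form a ring of four atoms.

The two drawings share a shape of change. In each reaction a single bond breaks and its ends add across a double bond, and each makes a new carbon-carbon bond. They part in much else. The double bond that is taken up joins carbon to nitrogen in the first reaction and carbon to carbon in the second. The single bond that breaks joins carbon to hydrogen in the first and carbon to nitrogen in the second. The new bond at nitrogen goes to hydrogen in the first and to carbon in the second.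

Set side by side, the two drawings part at the atoms of the changing bonds: one or more of the bonds that form or break in the first reaction end at a hydrogen atom, in the second reaction none does; both start from two molecules and end as one; the two are paired because their electronic barriers lie within 5.0 kcal/mol, their heavy atoms within three, they share no molecule and are not of one class. All barriers here stand at ωB97M-V/def2-TZVP on geometries from B3LYP-D3(BJ)/def2-SVP in the gas phase; each barrier is counted from the separated molecules. Temperature 298.15 K; zero-point and thermal terms from a frequency calculation at B3LYP-D3(BJ)/def2-SVP. From electronic energy to free energy, the first reaction's barrier in kcal/mol reads 68.7 (electronic energy), 67.0 (zero-point energy added), 66.0 (enthalpy), 76.2 (free energy, harmonic, 1 atm), 74.6 (free energy, low modes after Grimme, 1 M). The barrier of the second reaction, kind by kind, in kcal/mol: 66.8 (electronic energy), 68.1 (with zero-point energy), 67.0 (enthalpy), 80.7 (free energy, harmonic, 1 atm), 78.9 (free energy, low modes after Grimme, 1 M). At 298.15 K a move of the standard state from 1 atm to 1 M takes 1.9 kcal/mol (RT ln 24.46) off both free-energy barriers: two molecules become one saddle point in each reaction. The low modes' treatment after Grimme moves the first reaction's barrier by +0.3 and the second's by +0.1 kcal/mol in the last step, apart from the standard state. The first reaction's barrier is the higher by 1.9 kcal/mol in electronic energy and the lower by 4.3 kcal/mol in free energy (low modes after Grimme, 1 M): the two have changed places. Step by step, the first reaction's barrier less the second's changes by -3.0 with zero-point energy, by +0.1 on the way to enthalpy, by -3.5 on the way to free energy and by +0.2 kcal/mol in the last step; a plus raises the first reaction's barrier against the second's. No other step moves the gap as far as the step to free energy does; among pairs of this kind (a hydrogen at the changing bonds in one reaction alone; both from two molecules to one) chosen as this one is, computed alike, in which one step leads at all, it is that step in 42 of every 100. From enthalpy to free energy (harmonic, 1 atm) the second reaction's barrier shifts by +13.7 and the first reaction's by +10.2 kcal/mol; 3.5 kcal/mol lies between the two steps, and the higher one is the second reaction's. The first reaction: translation +10.1, rotation +2.7, vibrations -2.6 kcal/mol: together the step of +10.2 kcal/mol from enthalpy to free energy (harmonic, 1 atm). The second reaction: translation +10.6, rotation +5.5, vibrations -2.4 kcal/mol: together the step of +13.7 kcal/mol from enthalpy to free energy (harmonic, 1 atm). 3.3 kcal/mol of what lies between the two steps comes from the motion of whole molecules (translation and rotation); in the vibrations the two steps differ by 0.5 kcal/mol or less; the larger of the two differences comes from the motion of whole molecules in 82 of 100 pairs of this kind in which this step leads. As in 67 of 100 pairs of this kind, the reaction with a hydrogen among the atoms whose bonds form or break has the lower zero-point step; this share is counted over all pairs of the kind, and asks only which zero-point step is the lower.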